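`C[CH:4]([CH3:2])[O:1][C:8](C(F)(F)F)=[O:5]>>C[CH:4]=[CH2:2].FC(F)(F)[C:8](=[O:1])[OH:5]`

`CN(C)C(=O)[C@H:4]([CH3:2])[O:1][C:8](C(F)(F)F)=[O:5]>>CN(C)C(=O)[CH:4]=[CH2:2].FC(F)(F)[C:8](=[O:1])[OH:5]`

One class holds both reactions shown: taken from left to right as drawn, either one is an ester pyrolysis (syn elimination of an acid from a carboxylic or carbonic ester).

The isopropyl member and the 1-(dimethylcarbamoyl)ethyl member share one reacting core. On the left-hand side each has a single molecule, an ester in which C8 carries a trifluoromethyl group, a double bond to O5 and a single bond to O1. O1 is bonded to C4, and C4 is joined to C2, a methyl carbon that bears H2. On the right-hand side each member has two molecules: an alkene and trifluoroacetic acid. In both members the new bond H2-O5 forms, H2-C2 breaks and C4-O1 breaks. C2-C4 rises to a double bond, O1-C8 rises to a double bond, and C8-O5 drops to a single bond. The one changed group stands on C4, an atom whose bonds change: a methyl group in the isopropyl member, and a dimethylcarbamoyl group, bonded to C4 through its carbonyl carbon, in the 1-(dimethylcarbamoyl)ethyl member. On the left-hand side this group is a neighbour of O1 and C2 on C4. On the right-hand side it stands on C4 of the alkene, with C2 as the methylene end.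

Only the level changes; the reaction energies stay electronic and in the gas phase; right-hand side less left-hand side, taken between the separate, relaxed molecules of the two sides: that is either member's reaction energy; reaction energies are ranked with their signs, the more negative being the lower, and not ranked at 1.0 kcal/mol or less apart; structures are not part of the comparison: reactants and products are those optimised at B3LYP-D3(BJ)/def2-SVP for both levels. For the reaction energy at B3LYP/def2-SVP the calculation returns 20.9 kcal/mol for the isopropyl member and 15.4 kcal/mol for the 1-(dimethylcarbamoyl)ethyl member: the 1-(dimethylcarbamoyl)ethyl member is lower in reaction energy by 5.5 kcal/mol. Taken at B3LYP-D3(BJ)/def2-SVP, the reaction energy is 24.7 kcal/mol in the isopropyl member's case and 21.8 kcal/mol in the 1-(dimethylcarbamoyl)ethyl member's, so that the 1-(dimethylcarbamoyl)ethyl member lies 2.9 kcal/mol lower. The 1-(dimethylcarbamoyl)ethyl member's reaction energy less the isopropyl member's equals the energy of an exchange on paper, in which the 1-(dimethylcarbamoyl)ethyl member's reaction runs forwards and the isopropyl member's backwards. The shifts from B3LYP/def2-SVP to B3LYP-D3(BJ)/def2-SVP are +3.8 kcal/mol (the isopropyl member) and +6.4 kcal/mol (the 1-(dimethylcarbamoyl)ethyl member); the difference reads -5.5 kcal/mol at B3LYP/def2-SVP and -2.9 kcal/mol at B3LYP-D3(BJ)/def2-SVP and so changes by 2.6 kcal/mol. For 156 pairs from 168 reactions of the class, by size, reaction energies shift by 4.5 kcal/mol in the median and differences change by 0.3 kcal/mol; eight in ten differences change by no more than 1.0 kcal/mol; for the 85 pairs that can be ranked at B3LYP/def2-SVP, the ranking at B3LYP-D3(BJ)/def2-SVP is the same in 77, reversed in none and too close to call in 8; this pair was itself counted. In the case of one more pair from this class, the difference at B3LYP/def2-SVP serves as the estimate at B3LYP-D3(BJ)/def2-SVP, to within 1.0 kcal/mol eight times out of ten; of the 85 ranked pairs the ranking survives in 77; the 0.3 kcal/mol of a difference compares with 4.5 kcal/mol for a reaction energy on its own: at least double; what is measured is the change of level, not the error of either level. This pair's own difference changes by 2.6 kcal/mol between the two settings, outside the rule's 1.0 kcal/mol; and the 1-(dimethylcarbamoyl)ethyl member keeps the lower reaction energy from B3LYP/def2-SVP to B3LYP-D3(BJ)/def2-SVP.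

How often such an estimate holds was counted on some computed cases of the class; for further cases it may hold less often.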